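`CS(=O)(=O)[N:1]=[N+:8]=[N-:4].Brc1ccc(C[C:7]#[CH:3])cc1>>CS(=O)(=O)[n:1]1[n:8][n:4][cH:3][c:7]1Cc1ccc(Br)cc1`

`CS(=O)(=O)[N:1]=[N+:8]=[N-:4].CC(C)(C)OC[C:7]#[CH:3]>>CC(C)(C)OC[c:7]1[n:1](S(C)(=O)=O)[n:8][n:4][cH:3]1`

Taken from left to right as drawn, the one reaction is a 1,3-dipolar cycloaddition of an azide to an alkyne and so is the other.

One swap between the two: the methylene carbon of the alkyne carries a 4-bromophenyl group in the 4-bromophenyl member and a tert-butoxy group, joined through its oxygen, in the tert-butoxy member. Left-hand side of both members: two separate molecules. One is methanesulfonyl azide, with sulfur on N1, then N8 in the middle of the chain and N4 at its end; N8 carries the formal plus charge and N4 the formal minus charge. The other is a terminal alkyne with the C7-C3 triple bond: C3 bears a hydrogen, C7 bears the methylene carbon. Right-hand side of both members: one molecule, built on a five-membered ring of N1, N8, N4, C3 and C7, with no formal charges left on the ring. New bonds: two, N1-C7 and N4-C3. No connection between labelled atoms is cut: the C7-C3 triple bond of the left-hand side stands as a ring bond on the right, and N8-N4 stands as a ring bond too. Position of the changed group, on both sides: further off, with the methylene carbon between it and C7. On the right, C7 is a ring neighbour of N1, which bears the methanesulfonyl group.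

Lower means more negative or less positive, and a lower member is named only where the two differ by more than 1.0 kcal/mol; only the medium changes; the reaction energies stay electronic and at B3LYP-D3(BJ)/def2-SVP; in the solvent model no structure is relaxed again: reactants and products stand as optimised in the gas phase; either member's reaction energy is a difference between the separate, relaxed molecules of the two sides: right-hand side less left-hand side.

The 4-bromophenyl member has a reaction energy of -71.4 kcal/mol in the gas phase, the tert-butoxy member one of -72.8 kcal/mol, so that the tert-butoxy member lies 1.4 kcal/mol lower.

In a conductor-like polarizable continuum model of toluene, -71.2 kcal/mol is computed as the reaction energy of the 4-bromophenyl member, -71.7 kcal/mol as that of the tert-butoxy member; with a difference of 0.5 kcal/mol no lower member is named.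

Subtracting the 4-bromophenyl member's reaction energy from the tert-butoxy member's gives the energy of a formal exchange: the tert-butoxy member's reaction forwards, the 4-bromophenyl member's backwards.

From the gas phase to the conductor-like model of toluene, +0.2 kcal/mol is the shift of the 4-bromophenyl member's reaction energy and +1.1 kcal/mol that of the tert-butoxy member's; the difference was -1.4 kcal/mol and becomes -0.5 kcal/mol: a change of 0.9 kcal/mol.

Within the class (420 counted pairs from 327 reactions), one reaction energy shifts by 0.6 kcal/mol and a pair's difference by 0.2 kcal/mol (median sizes); in eight pairs out of ten the difference changes by 0.6 kcal/mol at most; ranking is possible in the gas phase for 264 pairs: in the conductor-like model of toluene the ranking comes out the same in 237, opposite in none, too close to call in 27; this pair was itself counted.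

If the pair is a new one of this class, take the difference in the conductor-like model of toluene to be its value in the gas phase: within 0.6 kcal/mol of that value eight times out of ten; in 237 of the 264 ranked pairs the lower member stays the same; for a single reaction energy the median shift is 0.6 kcal/mol, two times the difference's 0.2 kcal/mol or more; the counts compare one setting with the other and give no verdict on the continuum model.

For this pair the rule is off by 0.9 kcal/mol, a miss outside the 0.6 kcal/mol that covers eight pairs in ten; the ranking that can be given in the gas phase, with the tert-butoxy member lower, is too close to call in the conductor-like model of toluene.

How often such an estimate holds was counted on some computed cases of the class; for further cases it may hold less often.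

B3LYP-D3(BJ)/def2-SVP puts the gas-phase reaction energies too low: on the same geometries ωB97M-V/def2-TZVP gives -68.3 kcal/mol for the 4-bromophenyl member and -68.3 kcal/mol for the tert-butoxy member. By those values the two reaction energies are too close to rank.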